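I write the step down and look at it: `COC[C:2](COC)=[N+:4]([O-])[O-].C[CH:6]=[O:1]>>COC[C:2](COC)([N+:4](=O)[O-])[C@@H:6](C)[O-:1]`.

The forecaster reasoned that C2 would be the nucleophilic carbon and C6 the electrophile.

The step drawn here, read from left to right, is an addition of a nitronate to an aldehyde, the carbon-carbon step of the Henry reaction.

Partner A is `COC[C:2](COC)=[N+:4]([O-])[O-]`, which bears C2 and N4, and partner B is `C[CH:6]=[O:1]`, which bears O1 and C6.

I read the structures next and commit to what they show. C2 bears two methoxymethyl groups and is drawn with a double bond to N4. N4 carries two oxygens. C6 bears a methyl group, a hydrogen and O1. On the right, C2 has four neighbours, none of them hydrogen: two methylene carbons, N4 and C6. O1 carries a negative charge there. One bond is drawn as new, so C2-C6 forms. C2-N4 drops to a single bond, and the bond from N4 to one of its oxygens rises to a double bond. C6-O1 drops to a single bond.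

Now the forecaster's route to a barrier. I follow it one cost at a time. The forecaster reasoned that bringing two molecules together would cost translational and rotational entropy. It argued that this penalty should add to a free energy barrier counted from the separated species. The forecaster expected a further cost from disrupting the delocalisation of the nitronate. It expected another from turning C2 into a quaternary centre. The forecaster judged that these costs would fix the height of the barrier.

Then the position of the saddle point. The forecaster thought the step would be roughly endergonic. It expected considerable bond reorganisation at both carbons. It concluded that the transition state should be late and should resemble the product. It expected C2-C6 to be fairly short already at that point.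

Now I open the calculation. Is there a saddle point for this step? The transition state carries a single imaginary frequency of 294i cm-1.

What distance does it hold? The optimised structure has C2-C6 at 1.89 Å at the transition state. The forecast of 2.02 Å for C2-C6 was 0.13 Å too long, which counts as a hit. The path also holds C2-C6 at 1.69 Å at the product end of the path.

I need a yardstick for the bonds. The bond orders are of Wiberg's kind, in the IAO basis and the charges are IAO charges, at B3LYP-D3(BJ)/ma-def2-SVP (with p functions on hydrogen). In the same structure I find C2-C6 with a bond order of 0.57 at the transition state, beside C2-N4 with a bond order of 1.04 and C6-O1 with a bond order of 1.36. C2-C6 has covered 73% of the way to its product bond order.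

Where does that put the saddle point on the path? The blind forecast that the transition state would be late holds: the saddle point is late.

Charge moves between the two molecules as well. Partner A has given up 0.52 e of charge at the transition state, and partner B has taken up 0.52 e of charge at the transition state.

Now I want energies, and I fix their meaning once. Unless something else is named, an energy here is a free energy (low modes after Grimme, 1 atm) at ωB97M-V/def2-TZVP on geometries from B3LYP-D3(BJ)/ma-def2-SVP (with p functions on hydrogen) in a conductor-like polarizable continuum model of dimethyl sulfoxide, and a barrier is counted from the separated molecules; the geometries were optimised in that medium too.

I take the electronic climb apart, and the 11.1 kcal/mol of electronic energy to distort partner A, the 19.4 kcal/mol of electronic energy to distort partner B and the electronic interaction energy of -26.1 kcal/mol between them add up to the barrier of 4.4 kcal/mol in electronic energy above the separated molecules at B3LYP-D3(BJ)/ma-def2-SVP (with p functions on hydrogen) in a conductor-like polarizable continuum model of dimethyl sulfoxide.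

Next I compare the two ends of the step. The two sides are linked by a reaction energy in free energy (low modes after Grimme, 1 atm) between the separate, relaxed molecules of the two sides at ωB97M-V/def2-TZVP//B3LYP-D3(BJ)/ma-def2-SVP (with p functions on hydrogen) in a conductor-like polarizable continuum model of dimethyl sulfoxide that comes to 16.4 kcal/mol.

One number remains, the height of the step as a free energy. The calculation arrives at a 19.4 kcal/mol barrier in free energy (low modes after Grimme, 1 atm) above the separated molecules at ωB97M-V/def2-TZVP//B3LYP-D3(BJ)/ma-def2-SVP (with p functions on hydrogen) in a conductor-like polarizable continuum model of dimethyl sulfoxide. The blind forecast of 16.0 kcal/mol for the barrier in free energy (low modes after Grimme, 1 atm) above the separated molecules at ωB97M-V/def2-TZVP//B3LYP-D3(BJ)/ma-def2-SVP (with p functions on hydrogen) in a conductor-like polarizable continuum model of dimethyl sulfoxide was 3.4 kcal/mol too low.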